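`C[B:4](C)[C@@H:2]1[CH:1]=[CH:8][CH:6]=[C:3]1c1ccccc1`

Start with boron. It carries two methyl groups and sits on C2. C2 also bears a hydrogen and has two ring neighbours. C3 carries the phenyl group. C1 carries only hydrogen. Here is the step: `C[B:4](C)[C@@H:2]1[CH:1]=[CH:8][CH:6]=[C:3]1c1ccccc1>>C[B:4](C)[C@H:1]1[CH:2]=[C:3](c2ccccc2)[CH:6]=[CH:8]1`.

As drawn, from left to right, this step is a [1,5]-sigmatropic shift of a boryl group around a cyclopentadiene ring.

So B4-C1 forms and B4-C2 breaks. C2-C3 rises to a double bond, and so does C8-C6. C1-C8 drops to a single bond, and so does C6-C3.

What would the structures alone suggest? The forecaster reasoned that the empty p orbital on boron would allow a bridged transition state. It pictured boron touching C1 and C2 at once. It expected the ring to carry partial negative charge there. The phenyl group should spread that charge and ease the climb. The two methyl groups should push the barrier up slightly.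

For the end of the step, the forecaster reasoned that the boryl and phenyl groups would press on each other in the reactant. It expected the shift to C1 to relieve that. It reasoned that the phenyl group would lose its linear conjugation in the product. The forecaster judged the relief to outweigh that loss, so the step should run slightly downhill.

Now I need an energy. Unless something else is named, an energy here is an electronic energy at ωB97M-V/def2-TZVP on geometries from B3LYP-D3(BJ)/def2-SVP in the gas phase, and a barrier is counted from the reactant at its lowest located minimum.

I begin with the bare climb. The calculation finds a 3.6 kcal/mol barrier in electronic energy above the reactant at its lowest located minimum at ωB97M-V/def2-TZVP//B3LYP-D3(BJ)/def2-SVP in the gas phase. The blind forecast of 13.0 kcal/mol for the barrier in electronic energy above the reactant at its lowest located minimum at ωB97M-V/def2-TZVP//B3LYP-D3(BJ)/def2-SVP in the gas phase was 9.4 kcal/mol too high.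

I move on to zero-point energy and write down a 3.4 kcal/mol barrier in electronic energy with zero-point energy above the reactant at its lowest located minimum at ωB97M-V/def2-TZVP//B3LYP-D3(BJ)/def2-SVP in the gas phase. Enthalpy is my next stop, with a 2.9 kcal/mol barrier in enthalpy above the reactant at its lowest located minimum at ωB97M-V/def2-TZVP//B3LYP-D3(BJ)/def2-SVP in the gas phase.

The activation quantity that sets the rate of a step takes in thermal motion and entropy beside the gap between the transition state and the reactant.

Going from electronic energy to free energy (harmonic, 1 atm) at B3LYP-D3(BJ)/def2-SVP in the gas phase moves the barrier, counted from the reactant at its lowest located minimum, by 0.7 kcal/mol, which counts as about the same. The harmonic treatment comes to a 4.3 kcal/mol barrier in free energy (harmonic, 1 atm) above the reactant at its lowest located minimum at ωB97M-V/def2-TZVP//B3LYP-D3(BJ)/def2-SVP in the gas phase. Treating the low modes after Grimme brings a 4.0 kcal/mol barrier in free energy (low modes after Grimme, 1 atm) above the reactant at its lowest located minimum at ωB97M-V/def2-TZVP//B3LYP-D3(BJ)/def2-SVP in the gas phase.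

The standard state is my last switch. The molar state leaves me with a 4.3 kcal/mol barrier in free energy (harmonic, 1 M) above the reactant at its lowest located minimum at ωB97M-V/def2-TZVP//B3LYP-D3(BJ)/def2-SVP in the gas phase. With the Grimme treatment I note a 4.0 kcal/mol barrier in free energy (low modes after Grimme, 1 M) above the reactant at its lowest located minimum at ωB97M-V/def2-TZVP//B3LYP-D3(BJ)/def2-SVP in the gas phase.

From where do I count? The minimum at the reactant end of the path is a starting point of its own. Counting from there, I have a 3.6 kcal/mol barrier in electronic energy above the minimum at the reactant end of the path at ωB97M-V/def2-TZVP//B3LYP-D3(BJ)/def2-SVP in the gas phase.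

Now, where does the step lead? It carries a 1.5 kcal/mol reaction energy in electronic energy between the minima at the two ends of the path at ωB97M-V/def2-TZVP//B3LYP-D3(BJ)/def2-SVP in the gas phase. I also note a 1.5 kcal/mol reaction energy in electronic energy between the separate, relaxed molecules of the two sides at ωB97M-V/def2-TZVP//B3LYP-D3(BJ)/def2-SVP in the gas phase. I write down a 2.4 kcal/mol reaction energy in electronic energy between the minima at the two ends of the path at B3LYP-D3(BJ)/def2-SVP in the gas phase. The blind forecast of -2.0 kcal/mol for the reaction energy in electronic energy between the separate, relaxed molecules of the two sides at ωB97M-V/def2-TZVP//B3LYP-D3(BJ)/def2-SVP in the gas phase was 3.5 kcal/mol too low.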